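Start with what is drawn. The five-membered ring `Br[c:5]1[cH:3][cH:8]o[cH:9]1` has oxygen flanked by C8 and C9, and it carries bromine on C5, the neighbour of C9. The alkene `O=[N+]([O-])/[CH:4]=[CH:7]/C(F)(F)F` bears a nitro group on C4 and a trifluoromethyl group on C7. In the product `O=[N+]([O-])[C@@H:4]1[C@H:8]2O[C@H:9]([C:5](Br)=[CH:3]2)[C@H:7]1C(F)(F)F` the oxygen bridges C8 and C9. C8-C4 forms and C9-C7 forms. C8-C3 drops to a single bond, C5-C9 drops to a single bond and C4-C7 drops to a single bond, while C3-C5 rises to a double bond. At the transition state the reacting atoms make a ring of six, in the endo arrangement.

How high would one put the climb from the structures alone? The forecaster reasoned that the nitro and trifluoromethyl groups pull density out of the alkene, and it reasoned that the ring would feed density into it. That should bring the barrier below what an alkene without such groups would need. The forecaster thought that the stabilisation of the ring to be given up would keep the barrier from being very low, and it thought the bromine would add to this by withdrawing from the ring. For the reaction energy the forecaster argued that two sigma bonds would be won for two pi bonds. It expected the ring's lost stabilisation and the bridged skeleton of the product to eat into that.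

A convention is needed for the energies: the level is ωB97M-V/def2-TZVP//B3LYP-D3(BJ)/def2-SVP in the gas phase and the energies are given in electronic energy, unless something else is named; a barrier is counted from the separated molecules. The saddle point then stands at a barrier of 11.0 kcal/mol in electronic energy above the separated molecules at ωB97M-V/def2-TZVP//B3LYP-D3(BJ)/def2-SVP in the gas phase. On the climb, the blind forecast of 16.0 kcal/mol for the barrier in electronic energy above the separated molecules at ωB97M-V/def2-TZVP//B3LYP-D3(BJ)/def2-SVP in the gas phase lies 5.0 kcal/mol over the calculated value. The product side comes with a reaction energy of -22.6 kcal/mol in electronic energy between the separate, relaxed molecules of the two sides at ωB97M-V/def2-TZVP//B3LYP-D3(BJ)/def2-SVP in the gas phase. The blind forecast of -12.0 kcal/mol for the reaction energy in electronic energy between the separate, relaxed molecules of the two sides at ωB97M-V/def2-TZVP//B3LYP-D3(BJ)/def2-SVP in the gas phase lies 10.6 kcal/mol over the calculated value.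

The same saddle point carries other numbers too. Take the starting point of the count. The two molecules form a complex on their approach, and from there the calculation finds a barrier of 17.7 kcal/mol in electronic energy above the complex of the two partners at ωB97M-V/def2-TZVP//B3LYP-D3(BJ)/def2-SVP in the gas phase. With the method used for the geometries, counted from the complex of the two partners the barrier in electronic energy at B3LYP-D3(BJ)/def2-SVP in the gas phase is 9.4 kcal/mol higher than counted from the separated molecules. One caution: in a basis of this size each partner borrows the other's basis functions once the two are close, which lowers the complex and the transition state by a few kcal/mol against the separated molecules (basis-set superposition).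

Then the method itself. Keeping every structure as it is, on the geometries optimised at B3LYP-D3(BJ)/def2-SVP, the saddle point's and those of the minima on both sides, the barrier in electronic energy above the separated molecules in the gas phase comes to 6.3 kcal/mol at B3LYP-D3(BJ)/def2-SVP, 6.0 kcal/mol at B3LYP-D3(BJ)/6-31G(d), 3.0 kcal/mol at PBE0-D3(BJ)/def2-SVP, 7.3 kcal/mol at PBE0-D3(BJ)/def2-TZVP and 11.0 kcal/mol at ωB97M-V/def2-TZVP. Against the starting method, in electronic energy in the gas phase, the change from B3LYP-D3(BJ)/def2-SVP to B3LYP-D3(BJ)/6-31G(d)//B3LYP-D3(BJ)/def2-SVP moves the barrier, counted from the separated molecules, by 0.3 kcal/mol, which counts as about the same. With the other functional, in electronic energy in the gas phase, the change from B3LYP-D3(BJ)/def2-SVP to PBE0-D3(BJ)/def2-SVP//B3LYP-D3(BJ)/def2-SVP lowers the barrier, counted from the separated molecules, by 3.3 kcal/mol. Finally, in electronic energy in the gas phase, the change from B3LYP-D3(BJ)/def2-SVP to PBE0-D3(BJ)/def2-TZVP//B3LYP-D3(BJ)/def2-SVP moves the barrier, counted from the separated molecules, by 1.0 kcal/mol, which counts as about the same.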